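`Fc1cccc([C:8]([C:6]2=[C:4]([CH3:7])CCC2)=[O:5])c1>>Fc1cccc(/[C:8](=[C:6]2\CCC[C:4]2=[CH2:7])[OH:5])c1`

`CC(C)[C:8]([C:6]1=[C:4]([CH3:7])CCC1)=[O:5]>>CC(C)/[C:8](=[C:6]1\CCC[C:4]1=[CH2:7])[OH:5]`

The pair shown is made of two reactions of a single class: each time, from left to right as drawn, a [1,5] sigmatropic shift of hydrogen from a methyl group, cis to the carbonyl group, to the oxygen of an enone or enal, giving a dienol.

The two reactions differ in one group, the group on C8: a 3-fluorophenyl group in the 3-fluorophenyl member, an isopropyl group in the isopropyl member. On the left-hand side of each reaction stands an enone on a five-membered carbon ring, `[CH3:7][C:4]1=[C:6]([C:8](=[O:5])c2cccc(F)c2)CCC1` in the 3-fluorophenyl member and `[CH3:7][C:4]1=[C:6]([C:8](=[O:5])C(C)C)CCC1` in the isopropyl member. In each enone, C8 is the carbonyl carbon, with O5 as its oxygen, and is bonded to the ring atom C6; C6 is double-bonded to the ring atom C4, and C4 bears the methyl carbon C7, which holds H7. On the right-hand side stands a dienol, `[CH2:7]=[C:4]1CCC/[C:6]1=[C:8](/[OH:5])c1cccc(F)c1` in the 3-fluorophenyl member and `[CH2:7]=[C:4]1CCC/[C:6]1=[C:8](/[OH:5])C(C)C` in the isopropyl member. Both members change the same bonds. The right-hand side has the H7-O5 bond, and the H7-C7 bond of the left-hand side is gone. C7-C4 and C6-C8, single on the left-hand side, are double on the right-hand side. C4-C6 and C8-O5, double on the left-hand side, are single on the right-hand side. On each side the changed group sits on C8, an atom of both C6-C8 and C8-O5. O5, the oxygen of the H7-O5 bond, is next to C8. C7, the carbon of the H7-C7 bond, stands three bonds from C8 by way of C6 and C4.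

A reaction energy is, for both members, the difference between the reactant and the product, each at its lowest located minimum, left-hand side subtracted from right-hand side; the four reaction energies are electronic energies, computed at B3LYP-D3(BJ)/def2-SVP; the same structures, those optimised in the gas phase, are used in both media; a difference of 1.0 kcal/mol or less is too close to call; above that, the lower reaction energy is the more negative or less positive one. Taken in the gas phase, the reaction energy is 12.1 kcal/mol in the 3-fluorophenyl member's case and 13.4 kcal/mol in the isopropyl member's: a difference of 1.3 kcal/mol, and the 3-fluorophenyl member lies lower. For the reaction energy in a conductor-like polarizable continuum model of acetonitrile the calculation returns 13.3 kcal/mol for the 3-fluorophenyl member and 14.6 kcal/mol for the isopropyl member: the 3-fluorophenyl member is lower in reaction energy by 1.3 kcal/mol. On paper, the isopropyl member's reaction forwards and the 3-fluorophenyl member's backwards add up to an exchange, whose energy is the isopropyl member's reaction energy less the 3-fluorophenyl member's. From the gas phase to the conductor-like model of acetonitrile, +1.2 kcal/mol is the shift of the 3-fluorophenyl member's reaction energy and +1.2 kcal/mol that of the isopropyl member's: the difference stays at +1.3 kcal/mol, the same to the tenth. In this class, where 148 pairs of 120 reactions are counted, by size, reaction energies shift by 1.1 kcal/mol in the median and differences change by 0.3 kcal/mol; eight in ten differences change by no more than 0.7 kcal/mol; a lower member is named in the gas phase in 89 pairs; in the conductor-like model of acetonitrile that member stays lower in 85, gives way in none, and the call is too close in 4; the pairs counted for the class include this pair. For one more pair from the class, take the difference in the conductor-like model of acetonitrile to be its value in the gas phase: within 0.7 kcal/mol of that value eight times out of ten; in 85 of the 89 ranked pairs the lower member stays the same; one reaction energy alone shifts by 1.1 kcal/mol in the median, at least double the 0.3 kcal/mol of a difference; the counts compare one setting with the other and give no verdict on the continuum model. The rule holds exactly here: the difference is the same to the tenth at both settings; the 3-fluorophenyl member stays the lower member, in the gas phase and in the conductor-like model of acetonitrile.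

How often such an estimate holds was counted on some computed cases of the class; for further cases it may hold less often.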